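Study notes, one step. The forecaster could see the structures, the bonds that change, the level and the medium, and it could see no number from the calculation: no energy, no length, no charge. Here is the drawing it worked from: `C[C:6](=[CH2:5])[C:7](F)=[CH2:1].Fc1ccc(C[CH:8]=[O:9])cc1>>C[C:6]1=[C:7](F)[CH2:1][C@H:8](Cc2ccc(F)cc2)[O:9][CH2:5]1`. As drawn, from left to right, this step is a hetero-Diels-Alder reaction of a diene with a heterodienophile. Partner A is `[CH2:5]=[C:6](C)[C:7](=[CH2:1])F`, which bears C1, C5, C6 and C7, and partner B is `[O:9]=[CH:8]Cc1ccc(F)cc1`, which bears C8 and O9.

Reading the drawing first. Partner A is a chain of four carbons, C5, C6, C7 and C1, with double bonds drawn between C5 and C6 and between C7 and C1. C6 bears a methyl group and C7 bears a fluorine. Partner B has one carbon-oxygen double bond, between C8 and O9, and C8 also carries a hydrogen and a methylene group leading to a fluorinated benzene ring. That ring stays out of the changes. Two bonds form, C1-C8 and C5-O9, and they close a ring of six atoms with one oxygen in it. In the drawn product C7-C6 rises to a double bond, while C1-C7, C6-C5 and C8-O9 each drop to a single bond. So the fluorine-bearing side of the chain ends up joined to carbon, and the methyl-bearing side ends up joined to oxygen.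

Now the forecast, from the structures alone. The forecaster reasoned that the carbonyl group is strongly polarized, so the two new bonds should form unequally. It reasoned that the fluorine on C7 would push electron density onto C1 and make C1 the more nucleophilic end. C1 should then reach for the electrophilic carbon C8. The methyl group on C6 was thought to do the same for C5 more weakly. C5 would have to bond to the oxygen, which the forecaster judged to be the electron-rich partner. The forecaster expected C1-C8 to be well formed at the transition state and C5-O9 to be still long.

On the energy side, the forecaster thought that an aldehyde carbonyl group would react slowly with no Lewis acid present, and it judged the benzyl group on C8 a cost that would bring no activation. It thought that the fluorine would activate partner A only mildly. Finally, the forecaster reasoned that one bond well formed and the other hardly begun would place the transition state near the middle of the path.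

That was everything the drawing could offer, so on to the numbers. Unless the sentence names something else, read every energy as electronic energy at B3LYP-D3(BJ)/def2-SVP in the gas phase and every barrier as measured from the separated molecules. The path computed for this step runs through the exo saddle point, though the endo one is lower in energy. By bond order is meant the Wiberg bond order in the IAO basis, by charge the IAO charge. Along the path the bonds change in one stage.

How high is the step? The computed profile has a barrier that comes to 17.3 kcal/mol above the separated molecules, in electronic energy at B3LYP-D3(BJ)/def2-SVP in the gas phase. The blind forecast of 24.0 kcal/mol for the barrier in electronic energy above the separated molecules at B3LYP-D3(BJ)/def2-SVP in the gas phase came out 6.7 kcal/mol too high. Over the whole step there is a reaction energy that comes to -29.6 kcal/mol between the separate, relaxed molecules of the two sides, in electronic energy at B3LYP-D3(BJ)/def2-SVP in the gas phase.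

Next, the geometry of the saddle point, which has a single imaginary frequency of 561i cm-1. The carbon-carbon contact comes out as C1-C8 at 2.00 Å at the transition state. The forecast of 2.05 Å for C1-C8 came out 0.05 Å too long, which counts as a hit. The carbon-oxygen contact comes out as C5-O9 at 2.09 Å. The forecast of 2.45 Å for C5-O9 came out 0.36 Å too long. For comparison, the finished ring has C1-C8 at 1.53 Å at the product end of the path and C5-O9 at 1.41 Å. In the imaginary mode, C1-C8 makes up 71% of the stretching of the two forming bonds in the imaginary mode, and C5-O9 makes up 29% of the stretching of the two forming bonds in the imaginary mode.

What about the electrons at that point? Partner A has given up 0.23 e of charge at the transition state, and partner B has taken up 0.23 e of charge at the transition state. Atom by atom, the carbonyl carbon shows C8 with a charge of 0.28 e at the reactant end of the path and C8 with a charge of 0.17 e at the transition state. The oxygen shows O9 with a charge of -0.38 e at the reactant end of the path and O9 with a charge of -0.47 e at the transition state. One methylene end shows C5 with a charge of -0.28 e at the reactant end of the path and C5 with a charge of -0.13 e at the transition state, and the other shows C1 with a charge of -0.36 e at the reactant end of the path and C1 with a charge of -0.34 e at the transition state.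

The frontier orbitals of the two molecules belong here too. Partner A has the HOMO of partner A at -6.6 eV and the LUMO of partner A at -1.0 eV. Partner B has the HOMO of partner B at -6.7 eV and the LUMO of partner B at -0.9 eV. Crossing over, the gap from the HOMO of partner A to the LUMO of partner B, 5.7 eV, and the gap from the HOMO of partner B to the LUMO of partner A, 5.8 eV, are about the same.

Last question: how far have the bonds come? The skeleton of partner A has C7-C6 with a bond order of 1.33 at the transition state, C1-C7 with a bond order of 1.37 and C6-C5 with a bond order of 1.48. The carbonyl group of partner B has C8-O9 with a bond order of 1.43. Between the two molecules the calculation has C1-C8 with a bond order of 0.50 and C5-O9 with a bond order of 0.32. As progress, C1-C8 stands at 51% of its change in bond order, and C5-O9 stands at 33% of its change in bond order. C1-C8 is further along than C5-O9 at the transition state. The two forming bonds have made 42% of their change in bond order on average at the transition state, and the structure has a synchronicity of 0.79 at the transition state. The blind forecast that the transition state would be central holds: the transition state is central.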